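`CC(=O)[O:2][C@:3]1(C)[N:1]=[N:9]1>>CC(=O)[O:2][C:3]C.[N:1]#[N:9]`

`C[O:2][C@:3]1(C)[N:1]=[N:9]1>>C[O:2][C:3]C.[N:1]#[N:9]`

Each of the two reactions drawn here, read from left to right, is a loss of dinitrogen from a diazirine to a carbene.

The acetoxy member and the methoxy member share their core: a three-membered ring of C3, N1 and N9, with a double bond between N1 and N9 and a methyl group on C3. The bond changes are the same in both. C3-N1 and C3-N9 break, the ring is gone, and no bond forms between atoms that started apart. N1 and N9 leave as dinitrogen, drawn with a triple bond. C3 stays behind as the carbene carbon, still carrying its methyl group and O2, along with whatever O2 bears. The one group that differs stands directly on C3, an atom that gives up two bonds: an acetoxy group in the acetoxy member, where O2 carries an acetyl group, and a methoxy group in the methoxy member, where O2 carries a methyl group.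

Each structure is the one optimised at B3LYP-D3(BJ)/def2-SVP, whatever the level of its energy; all barriers here are electronic energies in the gas phase; two barriers that lie 1.0 kcal/mol or less apart count as too close to call; the two barriers have one kind of zero: the reactant at its lowest located minimum.

At B3LYP-D3(BJ)/def2-SVP the barrier is 34.5 kcal/mol for the acetoxy member and 27.5 kcal/mol for the methoxy member; the methoxy member's is the lower by 7.0 kcal/mol.

At ωB97M-V/def2-TZVP the calculation gives 36.1 kcal/mol for the acetoxy member and 29.5 kcal/mol for the methoxy member; the gap is 6.6 kcal/mol, and the lower barrier is the methoxy member's.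

Set against B3LYP-D3(BJ)/def2-SVP, ωB97M-V/def2-TZVP moves the acetoxy member's barrier by +1.6 kcal/mol and the methoxy member's by +2.0 kcal/mol; the gap between the two, counted as the methoxy member's barrier less the acetoxy member's, changes from -7.0 kcal/mol to -6.6 kcal/mol, by 0.4 kcal/mol.

For the 102 pairs counted in this class, which 78 reactions make up, 0.6 kcal/mol is the median size of a barrier's move and 0.6 kcal/mol that of a gap's; eight of ten gaps move by 1.2 kcal/mol or less; counted over the 60 pairs whose gap is called at B3LYP-D3(BJ)/def2-SVP: the same order at ωB97M-V/def2-TZVP in 58, the other order in none, too close to call in 2; this pair is one of those counted.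

Where a further pair of the class comes in, the gap at B3LYP-D3(BJ)/def2-SVP stands for the gap at ωB97M-V/def2-TZVP, give or take 1.2 kcal/mol in eight cases of ten; against a gap's 0.6 kcal/mol, a barrier's own median move is 0.6 kcal/mol: no more; what is counted is how the change of level carries through a pair, not the error of either level.

This pair's gap moves by 0.4 kcal/mol, within the 1.2 kcal/mol that eight of ten keep; the order of the two holds, with the methoxy member the lower at B3LYP-D3(BJ)/def2-SVP as at ωB97M-V/def2-TZVP.

How often such an estimate holds was counted on some computed cases of the class; for further cases it may hold less often.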